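Shown `C[C:6]#[N+:1][S-:2].COC(=O)[C:4](SC)=[CH2:7]>>COC(=O)[C@@:4]1(SC)[C:6](C)=[N:1][S:2][CH2:7]1`, the forecaster thought of a high-energy dipole with a sulfur end and a carbon end, meeting an alkene. The step drawn here, read from left to right, is a 1,3-dipolar cycloaddition of a nitrile sulfide to an alkene. Partner A is `C[C:6]#[N+:1][S-:2]`, which bears N1, S2 and C6, and partner B is `[CH2:7]=[C:4](SC)C(=O)OC`, which bears C4 and C7.

In the drawing, C4 carries the ester group and the methylthio group, C7 is the methylene end of the alkene, and C6 carries a methyl group. To reach the product, C6-C4 and S2-C7 form, C4-C7 drops to a single bond, and C6-N1 ends as a double bond. N1 and S2 stay joined, and the ester and the methylthio group both stay on C4.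

The forecaster reasoned that a weakly stabilised dipole should have a low intrinsic barrier. Bending the linear dipole should add some cost. Turning C4 into a quaternary carbon should add more. The forecaster concluded that the ester and the sulfur on the alkene should keep that cost in check.

The forecaster expected a strongly exothermic step because two sigma bonds form from a high-energy dipole. It reasoned that the transition state should come early along the path. Both new bonds should stand far from their product lengths at that point.

The lengths were argued one at a time. The forecaster pictured C6-C4 as well stretched at the transition state, since it must form at a carbon that is becoming quaternary. A carbon-sulfur bond should be long in its final form and longer still at a transition state, so the forecaster guessed a long S2-C7 contact as well.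

Now the calculation, beginning with the overall course of the step. The path has a single stage. Next comes the geometry of the saddle point, taken one contact at a time. The carbon-carbon contact in the optimised structure shows C6-C4 at 2.33 Å at the transition state. The forecast of 2.40 Å for C6-C4 was 0.07 Å too long, which counts as a hit. Across the ring, the sulfur contact has S2-C7 at 2.45 Å. As for that distance, the forecast of 2.50 Å for S2-C7 was 0.05 Å too long, which counts as a hit. The finished ring carries C6-C4 at 1.55 Å at the product end of the path and S2-C7 at 1.84 Å.

By bond order is meant the Wiberg bond order in the IAO basis, by charge the IAO charge, at B3LYP-D3(BJ)/def2-SVP. This gives a second view of the same saddle point. The two multiple bonds of the partners stand at a C6-N1 bond order of 2.21 at the transition state and a C4-C7 bond order of 1.48. The new bonds carry a C6-C4 bond order of 0.24 and an S2-C7 bond order of 0.42. In terms of progress, C6-C4 has made 25% of its change in bond order, and S2-C7 has made 41% of its change in bond order. The two forming bonds have made 33% of their change in bond order on average. The blind forecast that the transition state would be early holds: the transition state is early.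

Charge moves between the partners as well: partner A has given up 0.18 e of charge at the transition state, and partner B has taken up 0.18 e of charge at the transition state. On the sulfur atom itself, the path starts with S2 with a charge of -0.14 e at the reactant end of the path and comes to S2 with a charge of 0.09 e at the transition state.

That leaves the energy of the step. What follows is electronic energy at PBE0-D3(BJ)/def2-TZVP on geometries from B3LYP-D3(BJ)/def2-SVP in the gas phase wherever nothing else is named, with each barrier counted from the separated molecules. Bending the molecules into shape comes at a price, and the calculation puts it at 15.7 kcal/mol of electronic energy to distort partner A into its transition-state shape at B3LYP-D3(BJ)/def2-SVP in the gas phase. Partner B asks for 8.7 kcal/mol of electronic energy to distort partner B into its transition-state shape at B3LYP-D3(BJ)/def2-SVP in the gas phase. Against these costs stands an electronic interaction energy of -26.3 kcal/mol between the two distorted partners at the transition state at B3LYP-D3(BJ)/def2-SVP in the gas phase. On the frontier orbitals, the gap from the HOMO of partner A to the LUMO of partner B at B3LYP-D3(BJ)/def2-SVP, 4.2 eV, is smaller than the gap from the HOMO of partner B to the LUMO of partner A at B3LYP-D3(BJ)/def2-SVP, 5.9 eV. Over the whole step, the calculation arrives at a reaction energy in electronic energy between the separate, relaxed molecules of the two sides at PBE0-D3(BJ)/def2-TZVP//B3LYP-D3(BJ)/def2-SVP in the gas phase that comes to -48.5 kcal/mol.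

Two barriers describe the saddle point. One is a barrier of 8.3 kcal/mol in electronic energy above the complex of the two partners at PBE0-D3(BJ)/def2-TZVP//B3LYP-D3(BJ)/def2-SVP in the gas phase. The other is a barrier of -0.8 kcal/mol in electronic energy above the separated molecules at PBE0-D3(BJ)/def2-TZVP//B3LYP-D3(BJ)/def2-SVP in the gas phase. The blind forecast of 10.0 kcal/mol for the barrier in electronic energy above the separated molecules at PBE0-D3(BJ)/def2-TZVP//B3LYP-D3(BJ)/def2-SVP in the gas phase was 10.8 kcal/mol too high.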